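Look first at what is drawn, and keep your eye on the atoms around the sulfur. Here is the ethoxy member as a reaction: `CCO[C:5]1=[CH:4][CH:7]=[CH:6][C:9](C)(C)[S:2]1>>CCO[C:5](/[CH:4]=[CH:7]\[CH:6]=[C:9](C)C)=[S:2]`. And here is the ring of the cyanomethyl member: `C[C:9]1(C)[CH:6]=[CH:7][CH:4]=[C:5](CC#N)[S:2]1`. What sits where? C9 carries two methyl groups and is bonded to S2. S2 is bonded on its other side to C5, and C5 carries the one group that differs: ethoxy in one member, cyanomethyl in the other. What happens to the ring? S2-C9 breaks, and the ring opens to a chain. S2-C5 rises to a double bond in the drawn product, as do C4-C7 and C6-C9, while C4-C5 and C6-C7 drop to single bonds. You can now place the change: the varied group sits on C5, directly bonded to S2, an end of the bond that breaks.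

What can you say from that alone? From the structures alone, the forecaster reasoned that the oxygen lone pair of the ethoxy group would stabilise the thiocarbonyl taking shape at C5. It thought that part of this stabilisation should already be present at the transition state. The forecaster expected the cyanomethyl group to behave like a slightly electron-poor alkyl group, since its methylene would keep the cyano group out of conjugation with C5. The forecaster concluded that the ethoxy member should have the lower barrier, and it guessed a size for the gap between the two.

Now to the calculation: unless something else is named, an energy here is an electronic energy at ωB97M-V/def2-TZVP on geometries from B3LYP-D3(BJ)/def2-SVP in the gas phase and a barrier is counted from the reactant at its lowest located minimum. Take the order of the two barriers: the blind forecast that the ethoxy member would have the lower barrier holds: the barrier in electronic energy above the reactant at its lowest located minimum at ωB97M-V/def2-TZVP//B3LYP-D3(BJ)/def2-SVP in the gas phase for the cyanomethyl member, 32.0 kcal/mol, is higher than that for the ethoxy member, 25.4 kcal/mol. The blind forecast of 4.0 kcal/mol for the gap by which the ethoxy member would lie below the other, both barriers taken in electronic energy above the reactant at its lowest located minimum at ωB97M-V/def2-TZVP//B3LYP-D3(BJ)/def2-SVP in the gas phase, came out 2.6 kcal/mol too small. Swap one group for the other and, in the calculation, the barrier in electronic energy above the reactant at its lowest located minimum at ωB97M-V/def2-TZVP//B3LYP-D3(BJ)/def2-SVP in the gas phase of the cyanomethyl member lies 6.6 kcal/mol above that of the ethoxy member. And the level used for the geometries? The barrier in electronic energy above the reactant at its lowest located minimum at B3LYP-D3(BJ)/def2-SVP in the gas phase for the cyanomethyl member, 23.7 kcal/mol, is higher than that for the ethoxy member, 16.4 kcal/mol.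

Now open up each transition state. Which bond do you ask about? The varied group stands next to S2, and the bond that breaks at S2 is S2-C9. Bond orders are Wiberg bond orders in the IAO basis, at B3LYP-D3(BJ)/def2-SVP. How far has that bond come? The share of its change in bond order that S2-C9 has made at the transition state of the ethoxy member, 60%, is smaller than that at the transition state of the cyanomethyl member, 75%. Where on the path does each saddle point stand? The transition state is late in both members.

Then follow each chain to its open end. What does the step come to, from ring to open chain? The reaction energy in electronic energy between the reactant and the product, each at its lowest located minimum at ωB97M-V/def2-TZVP//B3LYP-D3(BJ)/def2-SVP in the gas phase for the cyanomethyl member, 21.3 kcal/mol, is higher than that for the ethoxy member, 5.5 kcal/mol.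

Now take a ruler to the breaking bond. How long is S2-C9 at each transition state? S2-C9 at the transition state of the cyanomethyl member, 2.65 Å, is longer than that bond at the transition state of the ethoxy member, 2.46 Å. Does this distance go along with the barrier in this pair?

In this pair the lower barrier in electronic energy above the reactant at its lowest located minimum at ωB97M-V/def2-TZVP//B3LYP-D3(BJ)/def2-SVP in the gas phase goes with the shorter S2-C9 distance at the transition state.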